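Look at the groups on the reacting atoms in this drawing: `CC(C)(C)/[CH:5]=[CH:9]/[CH:3]=[CH2:7].FC[CH:8]=[O:2]>>CC(C)(C)[C@@H:5]1[CH:9]=[CH:3][CH2:7][O:2][C@H:8]1CF`. A tert-butyl group sits on C5, at one end of the carbon chain C5, C9, C3, C7, and the other end of that chain, C7, is a methylene end. In the aldehyde, C8 carries a fluoromethyl group and a hydrogen, and it is double-bonded to O2. What has to happen? C5-C8 forms and C7-O2 forms, so two bonds form and the product holds a six-membered ring with one oxygen in it. And the bonds already there? C9-C3 rises to a double bond. C5-C9 drops to a single bond, C3-C7 drops to a single bond and C8-O2 drops to a single bond.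

The step drawn here, read from left to right, is a hetero-Diels-Alder reaction of a diene with a heterodienophile.

You will meet one saddle point here, and its shape is exo, with the reacting atoms forming a ring of six atoms. The saddle point and the minima on both sides were optimised at B3LYP-D3(BJ)/def2-SVP in the gas phase, and every other level you meet is a single point on those geometries. So what is open? How high is the barrier at each level, and how far apart do the numbers lie? Here the level is B3LYP-D3(BJ)/def2-SVP in the gas phase, energies are told in electronic energy and a barrier is measured from the separated molecules, save where something else is named.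

Begin with the shifts, each counted from the geometry's own level. Take the opening single point: in electronic energy in the gas phase, the change from B3LYP-D3(BJ)/def2-SVP to B3LYP/6-31G(d)//B3LYP-D3(BJ)/def2-SVP raises the barrier, counted from the separated molecules, by 8.9 kcal/mol. Next you have two levels that share a functional and differ in basis set. For the opening one of this pair, in electronic energy in the gas phase, the change from B3LYP-D3(BJ)/def2-SVP to M06-2X/6-311+G(d,p)//B3LYP-D3(BJ)/def2-SVP raises the barrier, counted from the separated molecules, by 6.1 kcal/mol. For its partner, in electronic energy in the gas phase, the change from B3LYP-D3(BJ)/def2-SVP to M06-2X/6-31G(d)//B3LYP-D3(BJ)/def2-SVP raises the barrier, counted from the separated molecules, by 2.1 kcal/mol. Two levels remain, and both share their basis set with the geometry's own level. With the one, in electronic energy in the gas phase, the change from B3LYP-D3(BJ)/def2-SVP to PBE0-D3(BJ)/def2-SVP//B3LYP-D3(BJ)/def2-SVP moves the barrier, counted from the separated molecules, by 1.0 kcal/mol: the two values count as about the same. With the other, in electronic energy in the gas phase, the change from B3LYP-D3(BJ)/def2-SVP to ωB97X-D/def2-SVP//B3LYP-D3(BJ)/def2-SVP raises the barrier, counted from the separated molecules, by 4.4 kcal/mol.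

And where does the barrier itself stand? Take the same levels in the same order: level after level on the same structures (the saddle point and the minima on both sides, from B3LYP-D3(BJ)/def2-SVP), the barrier in electronic energy above the separated molecules in the gas phase reads 22.2 kcal/mol at B3LYP-D3(BJ)/def2-SVP, 31.1 kcal/mol at B3LYP/6-31G(d), 28.3 kcal/mol at M06-2X/6-311+G(d,p), 24.3 kcal/mol at M06-2X/6-31G(d), 21.2 kcal/mol at PBE0-D3(BJ)/def2-SVP and 26.6 kcal/mol at ωB97X-D/def2-SVP.

What about the two ends of the step, the separate molecules on the left and the product on the right? Start again at the geometry's own level, where the calculation gives a reaction energy that comes to -26.8 kcal/mol in electronic energy between the separate, relaxed molecules of the two sides at B3LYP-D3(BJ)/def2-SVP in the gas phase. Then comes a reaction energy that comes to -16.7 kcal/mol in electronic energy between the separate, relaxed molecules of the two sides at B3LYP/6-31G(d)//B3LYP-D3(BJ)/def2-SVP in the gas phase. The pair with the shared functional brings a reaction energy that comes to -27.7 kcal/mol in electronic energy between the separate, relaxed molecules of the two sides at M06-2X/6-311+G(d,p)//B3LYP-D3(BJ)/def2-SVP in the gas phase. Its partner brings a reaction energy that comes to -33.2 kcal/mol in electronic energy between the separate, relaxed molecules of the two sides at M06-2X/6-31G(d)//B3LYP-D3(BJ)/def2-SVP in the gas phase. Next you read a reaction energy that comes to -35.0 kcal/mol in electronic energy between the separate, relaxed molecules of the two sides at PBE0-D3(BJ)/def2-SVP//B3LYP-D3(BJ)/def2-SVP in the gas phase. The closing value is a reaction energy that comes to -32.6 kcal/mol in electronic energy between the separate, relaxed molecules of the two sides at ωB97X-D/def2-SVP//B3LYP-D3(BJ)/def2-SVP in the gas phase.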